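`CO/[CH:6]=[CH:7]/COC/[CH:9]=[C:3](\C)[CH:2]=[CH2:5]`

Read as drawn, the reactant carries a methoxy group on C6, and C6 is double-bonded to C7. C7 carries a methylene group, which leads through an ether oxygen to a second methylene group on C9. C9 is double-bonded to C3. C3 bears a methyl group and is joined by a single bond to C2, and C2 is double-bonded to the terminal carbon C5. The reaction as drawn is `CO/[CH:6]=[CH:7]/COC/[CH:9]=[C:3](\C)[CH:2]=[CH2:5]>>CO[C@@H:6]1[CH2:5][CH:2]=[C:3](C)[C@@H:9]2COC[C@H:7]21`.

The step drawn here, read from left to right, is an intramolecular Diels-Alder reaction.

C5-C6 and C9-C7 form. C6-C7 drops to a single bond, C5-C2 drops to a single bond, C3-C9 drops to a single bond, and C2-C3 rises to a double bond. The drawn product holds a five-membered ring with the ether oxygen in it, fused to a six-membered carbon ring.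

From these structures the forecaster judged the two partners to be electronically mismatched. It reasoned that no strong donor-acceptor pairing would lower the barrier. It expected a barrier typical of an unactivated reaction, aided by the tether holding the partners near one another. The forecaster reasoned that the methoxy group would make C7 the more nucleophilic end of its double bond. It thought that C6 would best tolerate positive character. It argued that the tether would pull C9 and C7 together. C9-C7 should therefore lead, and C5-C6 should trail. The transition state should be central, with both bonds partly formed. The path should run in a single stage through one transition state.

Energies now enter the account. Unless something else is named, barriers are counted from the minimum at the reactant end of the path and given in electronic energy, in the gas phase, at B3LYP-D3(BJ)/def2-SVP. Charges are IAO charges and bond orders are Wiberg bond orders in the IAO basis.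

The two forming bonds to read are C5-C6 and C9-C7. 1% of the way along the stretch of the path in which the bonds change, the electronic energy at B3LYP-D3(BJ)/def2-SVP in the gas phase lies 14.2 kcal/mol above the minimum at the reactant end of the path; C5-C6 measures 2.76 Å (bond order 0.05), C9-C7 measures 2.54 Å (0.06).

Where along the stretch does the transition state lie? 43% of the stretch of the path in which the bonds change lies before the transition state. The blind forecast that the transition state would be central does not hold: early or late is judged here by the bond orders: on average the two forming bonds have come 36% of their way at the transition state (early under 40%, late over 60%), which makes it early; the place on the way, in per cent of the stretch, is a second measure.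

How high is the climb to it? In the calculation the climb comes out as a barrier of 29.7 kcal/mol at ωB97M-V/def2-TZVP//B3LYP-D3(BJ)/def2-SVP in the gas phase, in electronic energy, above the minimum at the reactant end of the path. Beside that figure stands a barrier of 24.8 kcal/mol at B3LYP-D3(BJ)/def2-SVP in the gas phase, in electronic energy, above the minimum at the reactant end of the path. The blind forecast of 27.0 kcal/mol for the barrier in electronic energy above the minimum at the reactant end of the path at B3LYP-D3(BJ)/def2-SVP in the gas phase came out 2.2 kcal/mol too high.

Do C9-C7 and C5-C6 change together or one after the other? C9-C7 is half changed at 50% of the stretch of the path in which the bonds change, and C5-C6 is half changed at 54% of that stretch. The blind forecast that C9-C7 would change before C5-C6 along the path stays open: the calculation does not settle it. The ring fusion at the saddle point is trans.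

Next, the profile as a whole. The forecast that the path would run in one stage holds: the path has a single stage.

The same two bonds, C5-C6 and C9-C7, are the ones to read again on the far side of the saddle point. 97% of the way along the stretch of the path in which the bonds change, the electronic energy at B3LYP-D3(BJ)/def2-SVP in the gas phase lies 15.7 kcal/mol below the minimum at the reactant end of the path; C5-C6 measures 1.72 Å (bond order 0.91), C9-C7 measures 1.62 Å (0.92). At 97% of that stretch the path is not yet at its end: the energy there lies 16.8 kcal/mol above the minimum at the product end of the path. The calculation gives a -32.5 kcal/mol reaction energy at B3LYP-D3(BJ)/def2-SVP in the gas phase, in electronic energy, between the minima at the two ends of the path.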